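The bonds to be made and broken carry their atom labels in the reaction `C[Si](C)(C)C[N:1]=[N+:9]=[N-:6].C[C:2]#[C:7]Br>>C[Si](C)(C)C[n:1]1[n:9][n:6][c:2](C)[c:7]1Br`. The step drawn here, read from left to right, is a 1,3-dipolar cycloaddition of an azide to an alkyne. Two bonds form, N1-C7 and N6-C2, and none of the drawn bonds breaks outright. Three further bonds link the same atoms on both sides of the arrow and change in character: N1-N9, N9-N6 and C7-C2. The azide is a chain of three nitrogen atoms, N1, N9 and N6, joined as drawn by two double bonds. N9, at the centre, has a formal positive charge and N6, at the open end, a formal negative charge. N1 carries a methylene carbon, and that carbon is bonded to a silicon atom bearing three methyl groups. The alkyne has a triple bond between C2 and C7. C2 carries a methyl group and C7 a bromine atom, so the two ends of the triple bond are different. The new bonds join N1, the substituted end of the azide, to C7, the carbon with the bromine atom. They join N6, the open end, to C2, the carbon with the methyl group. At the saddle point the reacting atoms N1, N9, N6, C2 and C7 form a ring of five atoms. The carbon-bromine bond and the bonds around silicon stand unchanged in the product. That product is a triazole, a five-membered ring with three adjacent nitrogen atoms and no formal charges as drawn: N1 now bears C7 as a neighbour, and N6 bears C2. Geometries from B3LYP-D3(BJ)/def2-SVP; on them electronic energies in the gas phase, barriers from the separated molecules. -2.9 kcal/mol: by so much this step's barrier moves from M06-2X/def2-TZVP, 22.5 kcal/mol, to ωB97M-V/def2-TZVP, 19.6 kcal/mol. For that change the class's median is -2.7 kcal/mol over 125 steps computed alike; eight of ten lie between -3.2 kcal/mol and -2.3 kcal/mol; this step lies inside that span. For a next step of this class computed alike: add the class's median to the barrier at M06-2X/def2-TZVP and allow for 0.5 kcal/mol: so near the sum came to the barrier at ωB97M-V/def2-TZVP in eight of ten or more of these steps. On this step itself 22.5 kcal/mol with the median added gives 19.8 kcal/mol, 0.2 kcal/mol from the 19.6 kcal/mol at ωB97M-V/def2-TZVP: within that allowance.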